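`CC(C)(C)[N+:6](=[CH2:1])[O-:9].CO[CH:3]=[CH2:5]`

What happens along the path when these two molecules join into a ring?

Good question; let us take it slowly, and begin with the ring of five atoms in which the bonds change: C1, N6 and O9 from one molecule, C3 and C5 from the other. The reaction as drawn is `CC(C)(C)[N+:6](=[CH2:1])[O-:9].CO[CH:3]=[CH2:5]>>CO[C@@H:3]1[CH2:1][N:6](C(C)(C)C)[O:9][CH2:5]1`. As drawn, from left to right, this step is a 1,3-dipolar cycloaddition of a nitrone to an alkene.

Read the left-hand molecule, `CC(C)(C)[N+:6](=[CH2:1])[O-:9]`, atom by atom. C1 is a methylene end, double-bonded to N6. N6 carries the tert-butyl group and a formal positive charge. O9 is bonded to N6 and carries a formal negative charge. The other molecule, `CO[CH:3]=[CH2:5]`, has a double bond between C3 and C5; C3 bears the methoxy group and C5 is a methylene end.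

Now the right-hand side, `CO[C@@H:3]1[CH2:1][N:6](C(C)(C)C)[O:9][CH2:5]1`. Walk round its ring: C3, C1, N6, O9, C5, and back to C3. The formal charges are gone, and the tert-butyl group and the methoxy group stay on the atoms that held them. Two bonds form, C1-C3 and O9-C5. Each joins an end of one molecule to an end of the other: carbon to carbon in C1-C3, oxygen to carbon in O9-C5. C1-N6 drops to a single bond. C3-C5 drops to a single bond. The calculated transition state is endo, with the methoxy group as the reference.

Two conventions come next. What follows is electronic energy at B3LYP-D3(BJ)/def2-SVP in the gas phase, with each barrier counted from the complex of the two partners, wherever nothing else is named. Also, the charges are IAO charges and the bond orders are of Wiberg's kind, in the IAO basis. Along the path the bonds change in one stage.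

Take the path from the reactant end, with two atom pairs in view: C1 with C3, and O9 with C5, the pairs that end up bonded. 3% of the way along the stretch of the path in which the bonds change, the electronic energy at B3LYP-D3(BJ)/def2-SVP in the gas phase lies 5.8 kcal/mol above the complex of the two partners; C1-C3 measures 2.70 Å (bond order 0.06), O9-C5 measures 2.53 Å (0.06).

Where does the transition state lie? 51% of the stretch of the path in which the bonds change lies before the transition state.

How high is it? The calculation gives an 18.3 kcal/mol barrier above the complex of the two partners, in electronic energy at B3LYP-D3(BJ)/def2-SVP in the gas phase. Right beside that barrier stands a 21.7 kcal/mol barrier above the complex of the two partners, in electronic energy at ωB97M-V/def2-TZVP//B3LYP-D3(BJ)/def2-SVP in the gas phase.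

How far have the bond changes come at that saddle point? Judged by how far the bond changes have come at the transition state, 43% on average (under 40% early, over 60% late), the transition state is central; the per cent of the stretch says where it lies on the way, which is another measure.

Back to C1, C3, O9 and C5 at the saddle point. 51% of the way along the stretch of the path in which the bonds change, the electronic energy at B3LYP-D3(BJ)/def2-SVP in the gas phase lies 18.3 kcal/mol above the complex of the two partners; C1-C3 measures 2.11 Å (bond order 0.44), O9-C5 measures 2.08 Å (0.39).

At 51% of that stretch the path is not yet at its end: the energy there lies 36.7 kcal/mol above the minimum at the product end of the path. The step comes with a reaction energy of -18.4 kcal/mol between the minima at the two ends of the path, in electronic energy at B3LYP-D3(BJ)/def2-SVP in the gas phase.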